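`[SH-:4].Cc1ccc([CH2:8][S+:5](C)C)cc1`

This case can be opened from the drawing alone. In the cation, C8 is a methylene carbon with two hydrogens, bonded on one side to a benzene ring and on the other to S5. That ring carries a methyl group para to C8. S5 has three carbon neighbours, C8 and two methyl groups, and holds the formal positive charge. The other partner is the sulfur atom S4, with one hydrogen on it and a formal negative charge. No other heteroatom appears in either species.

The reaction as drawn is `[SH-:4].Cc1ccc([CH2:8][S+:5](C)C)cc1>>Cc1ccc([CH2:8][SH:4])cc1.C[S:5]C`. As drawn, from left to right, this step is a bimolecular nucleophilic substitution at an onium salt by an anion.

Reading across the arrow, S4-C8 forms and C8-S5 breaks. On the right-hand side S4 sits on C8 with its hydrogen, and the benzene ring with its methyl group is carried through unchanged. S5 has kept its two methyl groups and, now with two carbon neighbours, carries no formal charge. Both formal charges of the left-hand side are gone from the right-hand side.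

What the drawing leaves open is the energy of the path and the position of its highest point. As to the numbers, what follows is electronic energy at B3LYP-D3(BJ)/ma-def2-SVP (with p functions on hydrogen) in a conductor-like polarizable continuum model of acetonitrile wherever nothing else is named, with each barrier counted from the complex of the two partners; the geometries were optimised in that medium too. By bond order is meant the Wiberg bond order in the IAO basis, by charge the IAO charge. The path runs in one stage. The atoms to watch along that path are C8 and the two sulfur atoms, S4 and S5.

What are the distances from C8 to S4 and to S5 on the climb? Once 25% of the stretch of the path in which the bonds change lies behind, the electronic energy at B3LYP-D3(BJ)/ma-def2-SVP (with p functions on hydrogen) in a conductor-like polarizable continuum model of acetonitrile has come to 10.2 kcal/mol above the complex of the two partners; S4-C8 measures 2.94 Å (bond order 0.15), C8-S5 measures 2.25 Å (0.60).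

Where does the transition state lie? The transition state comes at 38% of the stretch of the path in which the bonds change. Judged by how far the bond changes have come, the transition state is early.

How high does it stand? The calculation gives a barrier of 11.4 kcal/mol above the complex of the two partners, in electronic energy at B3LYP-D3(BJ)/ma-def2-SVP (with p functions on hydrogen) in a conductor-like polarizable continuum model of acetonitrile. Beside that value stands a barrier of 18.5 kcal/mol above the complex of the two partners, in electronic energy at ωB97M-V/def2-TZVP//B3LYP-D3(BJ)/ma-def2-SVP (with p functions on hydrogen) in a conductor-like polarizable continuum model of acetonitrile.

Past the saddle point, the bonds to read are again S4-C8 and C8-S5. Once 50% of the stretch of the path in which the bonds change lies behind, the electronic energy at B3LYP-D3(BJ)/ma-def2-SVP (with p functions on hydrogen) in a conductor-like polarizable continuum model of acetonitrile has come to 10.3 kcal/mol above the complex of the two partners; S4-C8 measures 2.65 Å (bond order 0.41), C8-S5 measures 2.56 Å (0.28). From the point at 50% of that stretch the energy has 28.3 kcal/mol yet to fall to the minimum at the product end of the path. The step comes out with a reaction energy of -18.0 kcal/mol between the minima at the two ends of the path, in electronic energy at B3LYP-D3(BJ)/ma-def2-SVP (with p functions on hydrogen) in a conductor-like polarizable continuum model of acetonitrile.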